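`COC(=O)[N:8]=[N+:3]=[N-:9].FC(F)(F)C[C:2]#[CH:1]>>COC(=O)[n:8]1[n:3][n:9][cH:1][c:2]1CC(F)(F)F`

`COC(=O)[N:8]=[N+:3]=[N-:9].c1coc(C[C:2]#[CH:1])n1>>COC(=O)[n:8]1[n:3][n:9][cH:1][c:2]1Cc1ncco1`

Each of the two reactions drawn here, read from left to right, is a 1,3-dipolar cycloaddition of an azide to an alkyne.

Same in both: the azide, which carries a methoxycarbonyl group on N8. Its chain runs N8, N3, N9, with a formal plus charge on N3 and a formal minus charge on N9. Also the same: the terminal alkyne unit, where C1 carries the hydrogen and C2 carries a methylene carbon. Two bonds form, in both reactions alike: N8-C2 and N9-C1. No bond is drawn as breaking. C2-C1 is the triple bond in the alkyne and a ring bond in the product. N3-N9 belongs to the azide chain in the reactant and is a ring bond in the product as well.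

The one change is the group on that methylene carbon. In the trifluoromethyl member it is a carbon bearing three fluorines. In the oxazol-2-yl member it is a five-membered ring with one oxygen and one nitrogen, attached through the ring carbon between those two atoms. Either way, the group is one atom removed from C2, with the methylene carbon between them, and is itself no reacting atom.

Each product is a triazole: a five-membered ring running N8, N3, N9, C1, C2 and back to N8. The methoxycarbonyl group stays on N8, C1 keeps its hydrogen, and C2, the ring neighbour of N8, bears the methylene carbon with the trifluoromethyl member's or the oxazol-2-yl member's group.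

A gap is called only where it is larger than 1.0 kcal/mol; one set of geometries, from B3LYP-D3(BJ)/def2-SVP, serves both levels; the zero of both barriers is the separated molecules; the numbers compared are electronic energies in the gas phase. The barriers at B3LYP/def2-SVP are 19.0 kcal/mol for the trifluoromethyl member and 19.7 kcal/mol for the oxazol-2-yl member; at 0.7 kcal/mol apart the two are too close to call. At B3LYP-D3(BJ)/def2-SVP one finds a barrier of 12.7 kcal/mol for the trifluoromethyl member and of 11.5 kcal/mol for the oxazol-2-yl member, a gap of 1.2 kcal/mol with the oxazol-2-yl member as the lower. The barriers move by -6.3 kcal/mol for the trifluoromethyl member and by -8.2 kcal/mol for the oxazol-2-yl member between B3LYP/def2-SVP and B3LYP-D3(BJ)/def2-SVP; taken as the oxazol-2-yl member's barrier less the trifluoromethyl member's, the gap is +0.7 kcal/mol at B3LYP/def2-SVP and -1.2 kcal/mol at B3LYP-D3(BJ)/def2-SVP, a move of 1.9 kcal/mol. Across 510 counted pairs of 385 reactions in this class, the same change of level moves a barrier by 6.4 kcal/mol in the median and a pair's gap by 0.6 kcal/mol, sizes without sign; eight of ten gaps move by 1.4 kcal/mol or less; 263 of the pairs have a gap that is called at B3LYP/def2-SVP: at B3LYP-D3(BJ)/def2-SVP the order is kept in 197 of these, turned round in 7 and too close to call in 59; the count takes in this pair too. When a further pair of the class is taken up, the gap at B3LYP-D3(BJ)/def2-SVP is usually found within 1.4 kcal/mol of the gap at B3LYP/def2-SVP; against a gap's 0.6 kcal/mol, a barrier's own median move is 6.4 kcal/mol: twice as much or more; these numbers are on the change of level alone, not on how true either level is. This pair's gap moves by 1.9 kcal/mol, beyond the allowance of 1.4 kcal/mol; too close to call at B3LYP/def2-SVP, the pair's order is called at B3LYP-D3(BJ)/def2-SVP: the oxazol-2-yl member has the lower barrier.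

How often such an estimate holds was counted on some computed cases of the class; for further cases it may hold less often.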